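Two paths start from one ring skeleton, and before any energy is worth asking for, one has to know exactly what separates them. The E-alkene path is drawn as `C[C@@H:8]1[C:9](=O)[CH:2]=[C:6]1C(F)(F)F>>C/[CH:8]=[C:6](/C(F)(F)F)[CH:2]=[C:9]=O`, and the Z-alkene path as `C[C@H:8]1[C:9](=O)[CH:2]=[C:6]1C(F)(F)F>>C/[CH:8]=[C:6](\C(F)(F)F)[CH:2]=[C:9]=O`. Read the drawings atom by atom. The starting structure is a four-membered ring that holds a ketone carbon, a carbon bearing a methyl group, and a carbon-carbon double bond with a trifluoromethyl group on one end. The two reactants carry the same connections and are drawn with opposite configuration at C8. They are mirror images, and either enantiomer can take either path.

What has to change? On both paths C9-C8 breaks and the ring opens. C6-C8 rises to a double bond, C2-C6 drops to a single bond, and C9-C2 rises to a double bond, which leaves a ketene at one end of the chain. The methyl group stays on C8 and the trifluoromethyl group stays on C6. The bond that breaks is identical on the two paths, and the difference sits in the geometry of the C6-C8 double bond: the products are `C/C=C(\C=C=O)C(F)(F)F`, the E-alkene, and `C/C=C(/C=C=O)C(F)(F)F`, the Z-alkene.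

That settles the drawing and leaves everything else open. One convention comes ahead of the questions: charges are IAO charges and bond orders are Wiberg bond orders in the IAO basis, at B3LYP-D3(BJ)/def2-SVP. Four things now need an answer. Where does each transition state stand between its reactant and its product? How high is each barrier? Do the two atoms of the breaking bond carry different charges at the saddle points? And what energy separates each reactant from its product?

Take the position on the path to begin with. The transition state is central in both paths.

Next come the energies, and a sceptic wants their terms stated plainly. The setting, unless another is named: electronic energy, ωB97M-V/def2-TZVP//B3LYP-D3(BJ)/def2-SVP, the gas phase, with a barrier measured from the reactant at its lowest located minimum. Two sets of barriers are available, one from the method that located the structures and one from the method of that setting, and both deserve a look. From the method that located the structures, the E-alkene path has a 29.0 kcal/mol barrier in electronic energy above the reactant at its lowest located minimum at B3LYP-D3(BJ)/def2-SVP in the gas phase on the E-alkene path. The Z-alkene path shows a 24.8 kcal/mol barrier in electronic energy above the reactant at its lowest located minimum at B3LYP-D3(BJ)/def2-SVP in the gas phase on the Z-alkene path.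

Now the second set, taken between the same two paths. Going from the E-alkene path to the Z-alkene path lowers the barrier in electronic energy above the reactant at its lowest located minimum at ωB97M-V/def2-TZVP//B3LYP-D3(BJ)/def2-SVP in the gas phase by 3.8 kcal/mol, from 32.0 kcal/mol to 28.2 kcal/mol. With both sets of numbers standing, the verdict can be given: the Z-alkene path is favoured over the E-alkene path, of the paths computed.

Does anything in the charges separate the two saddle points? The atoms to ask about are the two ends of the breaking bond, C9 and C8. The two paths are about the same in the charge on C9 and the charge on C8, all at the transition state.

One question remains, and it concerns the ends of the paths, where the two alkene geometries actually differ. What energy lies between reactant and product on each? The reaction energy in electronic energy between the reactant and the product, each at its lowest located minimum at ωB97M-V/def2-TZVP//B3LYP-D3(BJ)/def2-SVP in the gas phase on the E-alkene path, -4.5 kcal/mol, is lower than that on the Z-alkene path, -2.1 kcal/mol.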